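The (trimethylsilyl)methyl member: `C[Si](C)(C)C[C:4]1=[CH:3][C@H:7]2O[C@@H:2]1[CH:9]=[CH:5]2>>C[Si](C)(C)C[C:4]#[CH:3].o1[cH:7][cH:5][cH:9][cH:2]1`

The 3,5-difluorophenyl member: `Fc1cc(F)cc([C:4]2=[CH:3][C@@H:7]3O[C@H:2]2[CH:9]=[CH:5]3)c1>>Fc1cc(F)cc([C:4]#[CH:3])c1.o1[cH:7][cH:5][cH:9][cH:2]1`

One class holds both reactions shown: taken from left to right as drawn, either one is a retro-Diels-Alder loss of an alkyne from a 7-oxanorbornadiene to a furan.

Same in both: one molecule stands on the left-hand side, an oxygen-bridged bicycle, and two stand on the right-hand side, furan and a terminal alkyne. The furan is the identical molecule in the two reactions. In the bicycle the bridging oxygen links C2 and C7, C2 carries C4 and C9, and C7 carries C3 and C5. The double bonds of the left-hand side are C4-C3 and C5-C9.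

Two bonds break, the same two in each member: C7-C3 and C2-C4. On the right-hand side, C7 and C2 belong to the furan, C3 and C4 to the alkyne. C4-C3 rises to a triple bond. C7-C5 and C9-C2 each rise to a double bond, and C5-C9 drops to a single bond; the ring of C7, C5, C9, C2 and the oxygen is the furan.

The changed group stands on C4, on both sides. C4 is one end of C2-C4 and of C4-C3, so the group sits directly on an atom whose bonds change. In the (trimethylsilyl)methyl member a methylene carbon is bonded to C4, and the silicon is bonded to that methylene carbon. In the 3,5-difluorophenyl member a ring carbon of the aryl group is bonded to C4, and the two fluorines stand on ring carbons two bonds from that carbon.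

Either member's reaction energy is a difference between the separate, relaxed molecules of the two sides: right-hand side less left-hand side; in the solvent model no structure is relaxed again: reactants and products stand as optimised in the gas phase; two reaction energies within 1.0 kcal/mol of each other are too close to call; otherwise the more negative one is named as the lower; neither the kind of energy nor the level changes: each number is an electronic reaction energy at B3LYP-D3(BJ)/def2-SVP.

The reaction energies in the gas phase are 11.1 kcal/mol (the (trimethylsilyl)methyl member) and 13.0 kcal/mol (the 3,5-difluorophenyl member): the (trimethylsilyl)methyl member is lower in reaction energy by 1.9 kcal/mol.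

The (trimethylsilyl)methyl member's reaction energy in a conductor-like polarizable continuum model of acetonitrile amounts to 10.1 kcal/mol, the 3,5-difluorophenyl member's to 13.2 kcal/mol, so that the (trimethylsilyl)methyl member lies 3.1 kcal/mol lower.

The 3,5-difluorophenyl member's reaction energy less the (trimethylsilyl)methyl member's equals the energy of an exchange on paper, in which the 3,5-difluorophenyl member's reaction runs forwards and the (trimethylsilyl)methyl member's backwards.

Between the gas phase and the conductor-like model of acetonitrile the shifts in reaction energy are -1.0 kcal/mol for the (trimethylsilyl)methyl member, +0.2 kcal/mol for the 3,5-difluorophenyl member; the difference was +1.9 kcal/mol and becomes +3.1 kcal/mol: a change of 1.2 kcal/mol.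

For this class the count runs over 202 pairs, which draw on 157 reactions: one reaction energy shifts by 1.0 kcal/mol and a pair's difference by 0.4 kcal/mol (median sizes); in eight pairs out of ten the difference changes by 0.8 kcal/mol at most; a lower member can be named in the gas phase in 108 pairs: in the conductor-like model of acetonitrile the same member is lower in 99, the other in none, and the call is too close in 9; this pair is part of that count.

For one more pair from the class, the difference in the gas phase serves as the estimate in the conductor-like model of acetonitrile, to within 0.8 kcal/mol eight times out of ten; in 99 of the 108 ranked pairs the lower member stays the same; one reaction energy alone shifts by 1.0 kcal/mol in the median, at least double the 0.4 kcal/mol of a difference; the accuracy of the continuum model is not what these counts test.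

For this pair the rule is off by 1.2 kcal/mol, a miss outside the 0.8 kcal/mol that covers eight pairs in ten; in the gas phase as in the conductor-like model of acetonitrile, the lower reaction energy belongs to the (trimethylsilyl)methyl member.

How often such an estimate holds was counted on some computed cases of the class; for further cases it may hold less often.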